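Reading the drawing first: `CC(=O)N[C:9](CCC/[CH:2]=[CH:8]/[CH:1]=[CH2:4])=[CH2:7]>>CC(=O)N[C@:9]12CCC[C@H:2]1[CH:8]=[CH:1][CH2:4][CH2:7]2`. C9 carries the acetamido nitrogen and is double-bonded to C7, a methylene end. A chain of three methylene groups ties C9 to C2. C2 opens the diene run C2, C8, C1, C4, and C4 is its methylene end. C4-C7 and C2-C9 form. C1-C8 rises to a double bond, and C4-C1, C8-C2 and C7-C9 each drop to a single bond. The product has a five-membered ring fused to a six-membered ring. As drawn, from left to right, this step is an intramolecular Diels-Alder reaction. Shape at the saddle point: a cis ring fusion.

The forecaster reasoned that the nitrogen would feed electron density into the C7-C9 double bond. It reasoned that the diene would offer no acceptor, with only alkyl substitution. Neither partner should be activated toward the other, so the barrier should get no help from that quarter. The tether should lower it somewhat through entropy, and the nitrogen should help by stabilising positive character at C9. The forecaster reasoned that two pi bonds would be traded for two sigma bonds. The cis fusion and the quaternary centre should cost something, so the release should be somewhat below that of a bimolecular pair free of those costs.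

For the energies, unless something else is named, an energy here is an electronic energy at ωB97M-V/def2-TZVP on geometries from B3LYP-D3(BJ)/def2-SVP in the gas phase, and a barrier is counted from the reactant at its lowest located minimum. The calculation gives a 28.9 kcal/mol barrier in electronic energy above the reactant at its lowest located minimum at ωB97M-V/def2-TZVP//B3LYP-D3(BJ)/def2-SVP in the gas phase. The blind forecast of 27.0 kcal/mol for the barrier in electronic energy above the reactant at its lowest located minimum at ωB97M-V/def2-TZVP//B3LYP-D3(BJ)/def2-SVP in the gas phase lies 1.9 kcal/mol under the calculated value and counts as a hit.

Now the kinds of energy, one at a time. Zero-point energy brings a 29.5 kcal/mol barrier in electronic energy with zero-point energy above the reactant at its lowest located minimum at ωB97M-V/def2-TZVP//B3LYP-D3(BJ)/def2-SVP in the gas phase. Enthalpy comes in as a 28.1 kcal/mol barrier in enthalpy above the reactant at its lowest located minimum at ωB97M-V/def2-TZVP//B3LYP-D3(BJ)/def2-SVP in the gas phase. Free energy stands at a 32.9 kcal/mol barrier in free energy (harmonic, 1 atm) above the reactant at its lowest located minimum at ωB97M-V/def2-TZVP//B3LYP-D3(BJ)/def2-SVP in the gas phase. Going from electronic energy to free energy (harmonic, 1 atm) at B3LYP-D3(BJ)/def2-SVP in the gas phase raises the barrier, counted from the reactant at its lowest located minimum, by 4.0 kcal/mol. The treatment of low modes after Grimme gives each vibration an entropy between that of a harmonic oscillator and that of a free rotor, the softer the vibration the closer to the rotor, and keeps zero-point energy and enthalpy harmonic. With that treatment the saddle point has a 31.6 kcal/mol barrier in free energy (low modes after Grimme, 1 atm) above the reactant at its lowest located minimum at ωB97M-V/def2-TZVP//B3LYP-D3(BJ)/def2-SVP in the gas phase. The molar standard state carries a 32.9 kcal/mol barrier in free energy (harmonic, 1 M) above the reactant at its lowest located minimum at ωB97M-V/def2-TZVP//B3LYP-D3(BJ)/def2-SVP in the gas phase. Its partner with the Grimme treatment is a 31.6 kcal/mol barrier in free energy (low modes after Grimme, 1 M) above the reactant at its lowest located minimum at ωB97M-V/def2-TZVP//B3LYP-D3(BJ)/def2-SVP in the gas phase.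

Same geometries, other functionals: the barrier in electronic energy above the reactant at its lowest located minimum in the gas phase, always with the saddle point and the minima on both sides as optimised at B3LYP-D3(BJ)/def2-SVP, comes to 23.5 kcal/mol at B3LYP-D3(BJ)/def2-SVP, 25.8 kcal/mol at M06-2X/6-31G(d), 30.3 kcal/mol at ωB97X-D/def2-TZVP and 28.9 kcal/mol at ωB97M-V/def2-TZVP. Level by level, going from B3LYP-D3(BJ)/def2-SVP to M06-2X/6-31G(d)//B3LYP-D3(BJ)/def2-SVP, in electronic energy in the gas phase, raises the barrier, counted from the reactant at its lowest located minimum, by 2.3 kcal/mol. Likewise, going from B3LYP-D3(BJ)/def2-SVP to ωB97X-D/def2-TZVP//B3LYP-D3(BJ)/def2-SVP, in electronic energy in the gas phase, raises the barrier, counted from the reactant at its lowest located minimum, by 6.8 kcal/mol.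

Continuum solvent comes last: going from the gas phase to a conductor-like polarizable continuum model of acetonitrile at B3LYP-D3(BJ)/def2-SVP, in electronic energy, moves the barrier, counted from the reactant at its lowest located minimum, by 0.8 kcal/mol, which counts as about the same. The second model of that solvent agrees in form: going from the gas phase to the SMD (solvation model based on density) continuum model of acetonitrile at B3LYP-D3(BJ)/def2-SVP, in electronic energy, moves the barrier, counted from the reactant at its lowest located minimum, by 0.4 kcal/mol, which counts as about the same. For the other solvent, going from the gas phase to a conductor-like polarizable continuum model of toluene at B3LYP-D3(BJ)/def2-SVP, in electronic energy, moves the barrier, counted from the reactant at its lowest located minimum, by 0.6 kcal/mol, which counts as about the same. Its second model gives this: going from the gas phase to the SMD (solvation model based on density) continuum model of toluene at B3LYP-D3(BJ)/def2-SVP, in electronic energy, moves the barrier, counted from the reactant at its lowest located minimum, by 0.3 kcal/mol, which counts as about the same.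

The path closes with a -30.6 kcal/mol reaction energy in electronic energy between the minima at the two ends of the path at B3LYP-D3(BJ)/def2-SVP in the gas phase. The step comes to a -35.9 kcal/mol reaction energy in electronic energy between the minima at the two ends of the path at ωB97M-V/def2-TZVP//B3LYP-D3(BJ)/def2-SVP in the gas phase. The two sides stand at a -37.9 kcal/mol reaction energy in electronic energy between the separate, relaxed molecules of the two sides at ωB97M-V/def2-TZVP//B3LYP-D3(BJ)/def2-SVP in the gas phase. The blind forecast of -38.0 kcal/mol for the reaction energy in electronic energy between the separate, relaxed molecules of the two sides at ωB97M-V/def2-TZVP//B3LYP-D3(BJ)/def2-SVP in the gas phase lies 0.1 kcal/mol under the calculated value and counts as a hit.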